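I start with what is drawn. One partner is `O[CH:5]=[N+:1]=[N-:2]`. Its carbon C5 carries a hydroxyl group and one hydrogen. C5 is double-bonded to N1, which bears the formal positive charge. N1 is double-bonded to the terminal N2, which bears the formal negative charge. The other partner is `[CH:4]#[CH:7]`, two carbons, C4 and C7, each with a single hydrogen and a triple bond between them. Nothing else sits on those carbons.

The product is `O[CH:5]1[CH:4]=[CH:7][N:2]=[N:1]1`. I count the ring: C5, C4, C7, N2, N1. Five atoms. Two links in that ring are absent in the reactants. C5-C4 forms. C7-N2 forms. Inside the alkyne, C7-C4 drops to a double bond. Inside the other partner, C5-N1 drops to a single bond. The formal charges on N1 and N2 are gone in the product. The hydroxyl group stays on C5, which now has four single bonds.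

So the reacting atoms close a ring of five. That leaves me with questions. Where on the path does the transition state lie? How long are the two new bonds there? How high is the climb? Does the change run in one stage or in several? And where do the two new bonds stand once the top is passed?

I need conventions before any value. On energies, barriers are counted from the complex of the two partners; unless something else is named they are given in electronic energy, in the gas phase, at B3LYP-D3(BJ)/def2-SVP. On bonding, bond orders are Wiberg bond orders in the IAO basis.

Now I walk the path from the reactant end. I ask for the position of the top. The calculation answers that the transition state lies at 26% of the stretch of the path in which the bonds change. Seen as a whole, judged by how far the bond changes have come, the transition state is early.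

I want to look at the molecule close to that place. The things to watch are the two gaps that must close, the one at the hydroxyl-bearing carbon and the one at the terminal nitrogen. The calculation finds that at 25% of the stretch of the path in which the bonds change the electronic energy at B3LYP-D3(BJ)/def2-SVP in the gas phase is 10.7 kcal/mol above the complex of the two partners, with C7-N2 at 2.47 Å (bond order 0.18), C5-C4 at 2.33 Å (0.23).

That brings me to the height itself. For the climb the calculation gives a barrier of 10.7 kcal/mol in electronic energy above the complex of the two partners at B3LYP-D3(BJ)/def2-SVP in the gas phase. On the same geometries, a second treatment of the energy gives a barrier of 12.6 kcal/mol in electronic energy above the complex of the two partners at ωB97M-V/def2-TZVP//B3LYP-D3(BJ)/def2-SVP in the gas phase.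

Next question: one stage or several? According to the calculation, along the path the bonds change in one stage.

I can also ask where each new bond reaches its midpoint. For the carbon-carbon link, the calculation finds that C5-C4 is half changed at 43% of the stretch of the path in which the bonds change. For the carbon-nitrogen link, C7-N2 is half changed at 55% of that stretch.

Now I move on toward the product end. I keep my eye on the same two distances and on the energy relative to the starting complex. What does the ring look like on the far side of the top? The calculation finds that at 75% of the stretch of the path in which the bonds change the electronic energy at B3LYP-D3(BJ)/def2-SVP in the gas phase is -26.6 kcal/mol above the complex of the two partners, with C7-N2 at 1.95 Å (bond order 0.73), C5-C4 at 1.66 Å (0.89).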